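The difluoromethyl member is drawn as `O=[C:2]=[CH2:7].FC(F)[C:5]#[CH:6]>>O=[C:2]1[CH2:7][C:5](C(F)F)=[CH:6]1`, and the methoxymethyl member as `O=[C:2]=[CH2:7].COC[C:5]#[CH:6]>>COC[C:5]1=[CH:6][C:2](=O)[CH2:7]1`. Taken from left to right as drawn, the one reaction is a [2+2] cycloaddition of a ketene with an alkyne to a cyclobutenone and so is the other. The single change between the two structures is the group on C5: a difluoromethyl group in the difluoromethyl member, a methoxymethyl group in the methoxymethyl member. The left-hand side of each member holds two separate molecules, the ketene `[CH2:7]=[C:2]=O` and a terminal alkyne, `[CH:6]#[C:5]C(F)F` in the difluoromethyl member and `[CH:6]#[C:5]COC` in the methoxymethyl member. The right-hand side holds one molecule, `O=[C:2]1[CH:6]=[C:5](C(F)F)[CH2:7]1` in the difluoromethyl member and `COC[C:5]1=[CH:6][C:2](=O)[CH2:7]1` in the methoxymethyl member, and its ring has four atoms. In both members, the new bonds are C7-C5 and C2-C6. C7-C2 drops to a single bond. C6-C5, a triple bond on the left-hand side, is a double bond on the right-hand side. On each side the changed group stands directly on C5, an atom whose bonds change: on the left-hand side C5 is the inner alkyne carbon, and on the right-hand side it is the ring carbon bonded to C7 and C6. Gas phase and electronic energy are common to the four reaction energies; one definition serves both members: right-hand side less left-hand side, taken between the separate, relaxed molecules of the two sides; the same structures, those optimised at B3LYP-D3(BJ)/def2-SVP, are used at both levels; which member has the lower, that is the more negative, reaction energy is said only for differences above 1.0 kcal/mol. The reaction energies at M06-2X/def2-TZVP are -38.4 kcal/mol (the difluoromethyl member) and -37.1 kcal/mol (the methoxymethyl member); the difluoromethyl member's reaction energy is the lower of the two, by 1.3 kcal/mol. Taken at ωB97M-V/def2-TZVP, the reaction energy is -41.1 kcal/mol in the difluoromethyl member's case and -39.9 kcal/mol in the methoxymethyl member's: the difluoromethyl member is lower in reaction energy by 1.2 kcal/mol. Run the methoxymethyl member's reaction forwards and the difluoromethyl member's backwards, on paper: the energy of that exchange is the methoxymethyl member's reaction energy less the difluoromethyl member's. On going from M06-2X/def2-TZVP to ωB97M-V/def2-TZVP the reaction energy of the difluoromethyl member shifts by -2.7 kcal/mol, the one of the methoxymethyl member by -2.8 kcal/mol; the difference reads +1.3 kcal/mol at M06-2X/def2-TZVP and +1.2 kcal/mol at ωB97M-V/def2-TZVP and so changes by 0.1 kcal/mol. In this class, where 63 pairs of 55 reactions are counted, signs aside, the median is 3.7 kcal/mol for a reaction energy's shift and 0.3 kcal/mol for a difference's change, and 0.6 kcal/mol bounds the change in eight pairs out of ten; a lower member is named at M06-2X/def2-TZVP in 58 pairs; at ωB97M-V/def2-TZVP that member stays lower in 55, gives way in none, and the call is too close in 3; this pair is part of that count. If a further pair from the class is to be judged, estimate the difference at ωB97M-V/def2-TZVP by the one at M06-2X/def2-TZVP; eight times out of ten the two lie within 0.6 kcal/mol; the lower member stays the lower in 55 of 58 pairs that can be ranked; one reaction energy alone shifts by 3.7 kcal/mol in the median, at least double the 0.3 kcal/mol of a difference; the accuracy of either level is not what these counts test. The rule, applied to this pair, misses by 0.1 kcal/mol, within the 0.6 kcal/mol allowed; at M06-2X/def2-TZVP as at ωB97M-V/def2-TZVP, the lower reaction energy belongs to the difluoromethyl member.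

How often such an estimate holds was counted on some computed cases of the class; for further cases it may hold less often.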